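`CC(C)C[C@@H:6](C)[C:8](=O)[N:1]=[N+:4]=[N-:2]`

C6 carries one hydrogen, a methyl group and an isobutyl group, and its fourth bond goes to C8, the carbonyl carbon. C8 carries the carbonyl oxygen and, on its other side, N1, the inner nitrogen of an azide chain. That chain runs N1, N4, N2, with the positive formal charge on N4 and the negative one on N2. The whole reaction as drawn is `CC(C)C[C@@H:6](C)[C:8](=O)[N:1]=[N+:4]=[N-:2]>>CC(C)C[C@@H:6](C)[N:1]=[C:8]=O.[N:4]#[N:2]`.

Now read the two sides atom by atom. On the right, C6 is bonded to N1 and has lost C8. The alkyl carbon has swapped a carbon neighbour for a nitrogen neighbour, and its methyl group, isobutyl group and hydrogen all stay on it. C6 is a stereocentre, and the drawing gives it a defined configuration on both sides. N1 has lost N4 and now stands between C6 and C8. C8 keeps its oxygen and ends up with two neighbours, as the carbon of an isocyanate group, drawn with a double bond to N1 and a double bond to oxygen. N4 and N2 leave as a molecule of dinitrogen, held by a triple bond, and both formal charges are gone. For anyone making amines or ureas from this skeleton, that is the useful part of the drawing: the carbon chain ends up on nitrogen, and a gas departs. All of this happens in one step, over one saddle point. So the plain question is how high that saddle point stands.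

Each number in a solvent rests on single points at the gas-phase geometries, in electronic energy at B3LYP-D3(BJ)/def2-SVP, and is set against the gas phase; the barrier is counted from the minimum at the reactant end of the path; up to 0.5 kcal/mol counts as about the same. The calculation finds a barrier of 33.7 kcal/mol in the gas phase for the step from the azide to the isocyanate. For acetonitrile, the conductor-like model lowers the barrier by 1.2 kcal/mol; SMD lowers it by 0.5 kcal/mol: the second counts as about the same as in the gas phase. For toluene, the conductor-like model lowers the barrier by 0.6 kcal/mol; SMD lowers it by 0.1 kcal/mol: the second counts as about the same as in the gas phase. Acetonitrile leaves the barrier 0.6 kcal/mol below where toluene leaves it, both in the conductor-like model. By charge is meant the IAO charge. The labelled atoms are, as drawn, C6, C8, N1, N4 and N2: the C6-N1 bond forms, the C6-C8 and N1-N4 bonds break, C8-N1 rises to a double bond and N4-N2 rises to a triple bond. At the transition state the labelled atoms bear 0.42 e less charge, signs aside, than at the reactant end of the path. In every 100 steps computed alike whose labelled atoms bear over 0.10 e less charge, signs aside, at the transition state, acetonitrile in the conductor-like model lowers the barrier in 31, raises it in 33 and leaves it about the same in 36: this step belongs to the 31 with the lower barrier; in SMD acetonitrile leaves this step's barrier about the same. With the geometries unchanged, a better level, ωB97M-V/def2-TZVP, gives this step a gas-phase barrier of 25.8 kcal/mol.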